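`[CH:3]#[N+:5][O-:1].CC[C:2](C)=[CH2:6]>>CC[C@@:2]1(C)[O:1][N:5]=[CH:3][CH2:6]1`

`C1CC1[C:3]#[N+:5][O-:1].CC[C:2](C)=[CH2:6]>>CC[C@:2]1(C)[O:1][N:5]=[C:3](C2CC2)[CH2:6]1`

Each of the two reactions drawn here, read from left to right, is a 1,3-dipolar cycloaddition of a nitrile oxide to an alkene.

The single change between the two structures sits on C3, the carbon of the nitrile oxide: the hydrogen member bears a hydrogen there, and the cyclopropyl member bears a cyclopropyl group, a ring of three carbons joined to C3 through one of them. In both members, C3 is triply bonded to N5, which carries a formal positive charge, and N5 is bonded to O1, which carries a formal negative charge. The alkene partner is the same in both: C6 is a terminal methylene carbon, double-bonded to C2, and C2 bears a methyl group and an ethyl group. Two bonds form in each reaction, C3-C6 and O1-C2, and none breaks. C6-C2 drops to a single bond, while C3-N5, a triple bond as drawn in the nitrile oxide, is a double bond in the product. The changed group stands directly on C3, an atom that gains a bond. Each product is a neutral five-membered ring of O1, N5, C3, C6 and C2, in which C3 keeps the hydrogen or the cyclopropyl group and C2 keeps its methyl and ethyl groups.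

The two barriers have one kind of zero: the separated molecules; gaps of 1.0 kcal/mol or less are left uncalled; no structure is optimised anew in the solvent model: the geometries are the gas-phase ones; every barrier below is an electronic energy at B3LYP-D3(BJ)/def2-SVP.

In the gas phase the barrier is 9.5 kcal/mol for the hydrogen member and 8.4 kcal/mol for the cyclopropyl member; the cyclopropyl member's is the lower by 1.1 kcal/mol.

In a conductor-like polarizable continuum model of toluene, the hydrogen member has a barrier of 10.4 kcal/mol and the cyclopropyl member one of 9.2 kcal/mol: the two lie 1.2 kcal/mol apart, and the cyclopropyl member has the lower barrier.

Going from the gas phase to the conductor-like model of toluene, the barrier of the hydrogen member moves by +0.9 kcal/mol, that of the cyclopropyl member by +0.8 kcal/mol; the gap between the two, counted as the cyclopropyl member's barrier less the hydrogen member's, changes from -1.1 kcal/mol to -1.2 kcal/mol, by 0.1 kcal/mol.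

For the 781 pairs counted in this class, which 884 reactions make up, 0.9 kcal/mol is the median size of a barrier's move and 0.2 kcal/mol that of a gap's; eight of ten gaps move by 0.4 kcal/mol or less; among the 445 pairs with a called gap in the gas phase the order is the same in the conductor-like model of toluene for 420, the other way round for none and too close to call for 25; this pair is among those counted.

Should a further pair of this class come up, carry the gap over from the gas phase to the conductor-like model of toluene unchanged and allow 0.4 kcal/mol, which covers eight cases of ten; against a gap's 0.2 kcal/mol, a barrier's own median move is 0.9 kcal/mol: twice as much or more; the 0.4 kcal/mol comes from the spread of the gaps' moves and holds nothing of the error of the continuum model.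

Here the gap moves by 0.1 kcal/mol and so lies within the 0.4 kcal/mol that eight of ten keep; the cyclopropyl member has the lower barrier in the gas phase and in the conductor-like model of toluene alike: the order holds.

How often such an estimate holds was counted on some computed cases of the class; for further cases it may hold less often.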